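`C=CC[N:1]=[N+:7]=[N-:3].c1coc([C:4]#[CH:9])c1`

Two bonds have to be made, N1-C9 and N3-C4, and the drawing marks none as broken outright: `C=CC[N:1]=[N+:7]=[N-:3].c1coc([C:4]#[CH:9])c1>>C=CC[n:1]1[n:7][n:3][c:4](-c2ccco2)[cH:9]1`.

As drawn, from left to right, this step is a 1,3-dipolar cycloaddition of an azide to an alkyne.

Check the drawing atom by atom. N1 is the azide nitrogen that carries the allyl group, N7 is the central nitrogen with the formal plus charge, and N3 is the terminal nitrogen with the formal minus charge. C4 is the alkyne carbon that carries the furan ring, and C9 is the alkyne carbon that carries the hydrogen. So the allyl-bearing nitrogen ends up on the hydrogen-bearing carbon, and the terminal nitrogen on the furan-bearing carbon. In the drawn product N1, N7, N3, C4 and C9 stand in a five-membered ring, with the allyl group still on N1, the furan ring still on C4 and the hydrogen still on C9. The double bond of the allyl group and the furan ring are drawn alike on both sides. N1-N7, N7-N3 and C9-C4 stay bonded, and on the right all three lie inside the ring.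

Distances and energies have to come from the calculation. Its terms are plain. The setting, unless another is named: electronic energy, B3LYP-D3(BJ)/def2-SVP, the gas phase, with a barrier measured from the complex of the two partners. The charges are IAO charges and the bond orders are of Wiberg's kind, in the IAO basis.

How far apart stand N1 and C9, and N3 and C4, at the opening of the stretch in which the bonds change? 1% of the way along the stretch of the path in which the bonds change, the electronic energy at B3LYP-D3(BJ)/def2-SVP in the gas phase lies 11.6 kcal/mol above the complex of the two partners; N1-C9 measures 2.44 Å (bond order 0.08), N3-C4 measures 2.62 Å (0.06).

C4 and C9 remain the carbons to watch. Where does the transition state lie? The transition state comes at 30% of the stretch of the path in which the bonds change. And how high does it stand? The calculation gives a 17.4 kcal/mol barrier above the complex of the two partners, in electronic energy at B3LYP-D3(BJ)/def2-SVP in the gas phase. Beside that stands a 21.5 kcal/mol barrier above the complex of the two partners, in electronic energy at ωB97M-V/def2-TZVP//B3LYP-D3(BJ)/def2-SVP in the gas phase.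

How far have the two forming bonds changed at that saddle point? At the transition state the two forming bonds stand, on average, at 21% of their change in bond order; under 40% counts as early and over 60% as late, so it is early; the per cent of the stretch measures something else, the place on the way. Along the path the bonds change in one stage.

What do N1-C9 and N3-C4 measure further on? 75% of the way along the stretch of the path in which the bonds change, the electronic energy at B3LYP-D3(BJ)/def2-SVP in the gas phase lies 20.5 kcal/mol below the complex of the two partners; N1-C9 measures 1.64 Å (bond order 0.95), N3-C4 measures 1.74 Å (0.90).

At 75% of that stretch the path is not yet at its end: the energy there lies 50.9 kcal/mol above the minimum at the product end of the path. The step as a whole comes to a reaction energy of -71.4 kcal/mol between the minima at the two ends of the path, in electronic energy at B3LYP-D3(BJ)/def2-SVP in the gas phase.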